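How high is the barrier of the step `c1ccc([C:8]#[N+:2][S-:9])cc1.COC[C:7](C)=[CH2:6]>>COC[C@:7]1(C)[C:8](c2ccccc2)=[N:2][S:9][CH2:6]1`, and how far does that number differ from level to level when the structures of one optimisation are kept?

C8 carries the phenyl ring and is triply bonded to N2, which bears the formal positive charge. N2 is bonded to S9, which bears the formal negative charge. In the other molecule, C7 carries a methyl group and a methoxymethyl group and is double-bonded to C6, a methylene end. Two bonds form, C8-C7 and S9-C6. C8-N2 drops to a double bond and C7-C6 drops to a single bond. The product is a five-membered ring of C7, C8, N2, S9 and C6.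

The step drawn here, read from left to right, is a 1,3-dipolar cycloaddition of a nitrile sulfide to an alkene.

The saddle point and the minima on both sides were optimised at B3LYP-D3(BJ)/def2-SVP, and every other level named below is a single point on those structures. What barrier and what reaction energy belong to the level of the optimisation? What does each single point give, and what is the shift against that starting number?

The level is B3LYP-D3(BJ)/def2-SVP in the gas phase, the energies are given in electronic energy and a barrier is counted from the separated molecules, unless something else is named. The step comes out with a barrier of 8.5 kcal/mol at B3LYP-D3(BJ)/def2-SVP in the gas phase, in electronic energy, above the separated molecules. Between its two sides the calculation finds a reaction energy of -40.5 kcal/mol at B3LYP-D3(BJ)/def2-SVP in the gas phase, in electronic energy, between the separate, relaxed molecules of the two sides.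

Take the M06-2X/6-31G(d) single point next. For the saddle point it yields a barrier of 12.2 kcal/mol at M06-2X/6-31G(d)//B3LYP-D3(BJ)/def2-SVP in the gas phase, in electronic energy, above the separated molecules. The two sides of the step stand at a reaction energy of -46.1 kcal/mol at M06-2X/6-31G(d)//B3LYP-D3(BJ)/def2-SVP in the gas phase, in electronic energy, between the separate, relaxed molecules of the two sides. Going from B3LYP-D3(BJ)/def2-SVP to M06-2X/6-31G(d)//B3LYP-D3(BJ)/def2-SVP, in electronic energy in the gas phase, raises the barrier, counted from the separated molecules, by 3.7 kcal/mol.

What happens when the name of the method stays and the basis set changes? The single point at M06-2X/def2-TZVP answers with a barrier of 14.5 kcal/mol at M06-2X/def2-TZVP//B3LYP-D3(BJ)/def2-SVP in the gas phase, in electronic energy, above the separated molecules. For the whole step it has a reaction energy of -42.1 kcal/mol at M06-2X/def2-TZVP//B3LYP-D3(BJ)/def2-SVP in the gas phase, in electronic energy, between the separate, relaxed molecules of the two sides. Going from B3LYP-D3(BJ)/def2-SVP to M06-2X/def2-TZVP//B3LYP-D3(BJ)/def2-SVP, in electronic energy in the gas phase, raises the barrier, counted from the separated molecules, by 6.0 kcal/mol.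

The next method comes in two basis sets as well, beginning with ωB97X-D/def2-SVP. Its single point assigns the step a barrier of 11.6 kcal/mol at ωB97X-D/def2-SVP//B3LYP-D3(BJ)/def2-SVP in the gas phase, in electronic energy, above the separated molecules. The two sides then stand at a reaction energy of -47.9 kcal/mol at ωB97X-D/def2-SVP//B3LYP-D3(BJ)/def2-SVP in the gas phase, in electronic energy, between the separate, relaxed molecules of the two sides. Going from B3LYP-D3(BJ)/def2-SVP to ωB97X-D/def2-SVP//B3LYP-D3(BJ)/def2-SVP, in electronic energy in the gas phase, raises the barrier, counted from the separated molecules, by 3.1 kcal/mol.

And with the basis set of ωB97X-D/6-311+G(d,p)? This single point yields a barrier of 13.0 kcal/mol at ωB97X-D/6-311+G(d,p)//B3LYP-D3(BJ)/def2-SVP in the gas phase, in electronic energy, above the separated molecules. Beside it stands a reaction energy of -45.6 kcal/mol at ωB97X-D/6-311+G(d,p)//B3LYP-D3(BJ)/def2-SVP in the gas phase, in electronic energy, between the separate, relaxed molecules of the two sides. Going from B3LYP-D3(BJ)/def2-SVP to ωB97X-D/6-311+G(d,p)//B3LYP-D3(BJ)/def2-SVP, in electronic energy in the gas phase, raises the barrier, counted from the separated molecules, by 4.5 kcal/mol.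

One level remains, ωB97M-V/def2-TZVP. On the same structures the step has a barrier of 12.3 kcal/mol at ωB97M-V/def2-TZVP//B3LYP-D3(BJ)/def2-SVP in the gas phase, in electronic energy, above the separated molecules. Its two sides stand at a reaction energy of -48.7 kcal/mol at ωB97M-V/def2-TZVP//B3LYP-D3(BJ)/def2-SVP in the gas phase, in electronic energy, between the separate, relaxed molecules of the two sides. Going from B3LYP-D3(BJ)/def2-SVP to ωB97M-V/def2-TZVP//B3LYP-D3(BJ)/def2-SVP, in electronic energy in the gas phase, raises the barrier, counted from the separated molecules, by 3.8 kcal/mol.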